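Start with the groups at the reacting atoms, read off the reaction as drawn: `Cl[C:9]([CH:4]=[CH2:5])=[CH2:6].COC(=O)[CH:1]=[CH2:3]>>COC(=O)[C@H:1]1[CH2:6][C:9](Cl)=[CH:4][CH2:5][CH2:3]1`. As drawn, from left to right, this step is a Diels-Alder reaction.

The left-hand molecule is chloroprene, a chain of four carbons running C5, C4, C9, C6, with its double bonds drawn at C5-C4 and C9-C6. Chlorine sits on C9, an inner carbon of the chain and the direct neighbour of the methylene end C6. The other inner carbon, C4, carries one hydrogen and is the neighbour of the methylene end C5. The ends themselves carry hydrogens and nothing else.

The right-hand molecule is methyl acrylate, with its carbon-carbon double bond drawn at C3-C1. C1 carries the methyl ester group, attached through the carbonyl carbon, and one hydrogen. C3 is a plain methylene end.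

Two bonds form: C5-C3 and C6-C1. The methylene end beside the chlorine-bearing carbon therefore joins the ester-bearing carbon. C5-C4 drops to a single bond, C9-C6 drops to a single bond, C3-C1 drops to a single bond, and C4-C9 rises to a double bond.

What is new in the product is a six-membered carbon ring, closed by those two new bonds, with its double bond between C4 and C9. Chlorine stays on C9, and C1 now bears the ester group as a stereocentre drawn in one configuration.

In the calculation, the reacting atoms form a ring of six atoms at the saddle point, and the shape there is exo, with the ester carbonyl group s-cis to the C3-C1 double bond.

On geometries from B3LYP-D3(BJ)/def2-SVP throughout: electronic energies in the gas phase, with barriers from the separated molecules. The barrier of this step: 10.9 kcal/mol at B3LYP-D3(BJ)/def2-SVP; 17.2 kcal/mol at ωB97M-V/def2-TZVP; the move, +6.3 kcal/mol. The 3,831 steps of its class computed alike show +6.7 kcal/mol in the median for that change, eight of ten between +4.2 kcal/mol and +8.0 kcal/mol: this step lies inside that span. Add the class's median to a barrier at B3LYP-D3(BJ)/def2-SVP: in eight of ten or more of these steps the sum lay within 2.5 kcal/mol of the barrier at ωB97M-V/def2-TZVP; on a next step of the class allow for as much. For this step too the sum came within the allowance: 17.6 kcal/mol, 0.4 kcal/mol from its barrier at ωB97M-V/def2-TZVP.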